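I start with the ring as drawn, `CC(C)(C)[C:6]1=[CH:4][CH2:7][O:2][S@@:1](=O)[CH2:5]1`. It has six atoms. S1 carries an oxygen outside the ring and is bonded to O2 and to the methylene C5. C5 is joined to C6, which bears the tert-butyl group. C6 is double-bonded to C4. The methylene C7 links C4 to O2.

I want `[CH2:7]=[CH:4][C:6](=[CH2:5])C(C)(C)C` and `O=[S:1]=[O:2]`. C5-S1 breaks. C7-O2 breaks. C5-C6 rises to a double bond, and C4-C7 rises to a double bond. C6-C4 drops to a single bond, and S1-O2 rises to a double bond. The reacting atoms make a ring of six at the saddle point, in the exo shape.

How high is the climb? The forecaster reasoned that both breaking bonds were weak and polar, so that neither would be hard to stretch. It thought that the tert-butyl group would press on the ring and find some relief on opening. It expected rings of this kind to give up their sulfur fragment easily. For the reaction energy, the forecaster argued that the reverse addition would release only a small amount of energy, since its new single bonds were thought to be weak. It expected the tert-butyl group to push the opening toward thermoneutral.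

I fix the convention now: unless something else is named, an energy here is an electronic energy at ωB97M-V/def2-TZVP on geometries from B3LYP-D3(BJ)/def2-SVP in the gas phase, and a barrier is counted from the reactant at its lowest located minimum. For this saddle point I get a 26.1 kcal/mol barrier in electronic energy above the reactant at its lowest located minimum at ωB97M-V/def2-TZVP//B3LYP-D3(BJ)/def2-SVP in the gas phase. On the height, the blind forecast of 20.0 kcal/mol for the barrier in electronic energy above the reactant at its lowest located minimum at ωB97M-V/def2-TZVP//B3LYP-D3(BJ)/def2-SVP in the gas phase came out 6.1 kcal/mol too low. The products then give a reaction energy in electronic energy between the separate, relaxed molecules of the two sides at ωB97M-V/def2-TZVP//B3LYP-D3(BJ)/def2-SVP in the gas phase that comes to 12.4 kcal/mol. The blind forecast of 6.0 kcal/mol for the reaction energy in electronic energy between the separate, relaxed molecules of the two sides at ωB97M-V/def2-TZVP//B3LYP-D3(BJ)/def2-SVP in the gas phase came out 6.4 kcal/mol too low.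

I change the kind of energy, one step at a time. With vibrations at rest included, going from electronic energy to electronic energy with zero-point energy at B3LYP-D3(BJ)/def2-SVP in the gas phase lowers the barrier, counted from the reactant at its lowest located minimum, by 1.9 kcal/mol. Next I find a 24.5 kcal/mol barrier in enthalpy above the reactant at its lowest located minimum at ωB97M-V/def2-TZVP//B3LYP-D3(BJ)/def2-SVP in the gas phase. After that comes a 23.9 kcal/mol barrier in free energy (harmonic, 1 atm) above the reactant at its lowest located minimum at ωB97M-V/def2-TZVP//B3LYP-D3(BJ)/def2-SVP in the gas phase. The treatment after Grimme lets each vibration's entropy lie between that of a harmonic oscillator and that of a free rotor, closer to the rotor the softer the vibration, while zero-point energy and enthalpy stay harmonic. With it I have a 24.0 kcal/mol barrier in free energy (low modes after Grimme, 1 atm) above the reactant at its lowest located minimum at ωB97M-V/def2-TZVP//B3LYP-D3(BJ)/def2-SVP in the gas phase. Changing the standard state leaves a 23.9 kcal/mol barrier in free energy (harmonic, 1 M) above the reactant at its lowest located minimum at ωB97M-V/def2-TZVP//B3LYP-D3(BJ)/def2-SVP in the gas phase.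

I keep the geometries and swap the level: with the saddle point and the minima on both sides kept as optimised at B3LYP-D3(BJ)/def2-SVP, the barrier in electronic energy above the reactant at its lowest located minimum in the gas phase comes to 21.7 kcal/mol at B3LYP-D3(BJ)/def2-SVP, 29.3 kcal/mol at M06-2X/6-311+G(d,p), 27.7 kcal/mol at PBE0-D3(BJ)/def2-SVP, 25.1 kcal/mol at ωB97X-D/def2-TZVP and 26.1 kcal/mol at ωB97M-V/def2-TZVP. As shifts, set against B3LYP-D3(BJ)/def2-SVP, M06-2X/6-311+G(d,p)//B3LYP-D3(BJ)/def2-SVP raises the barrier, counted from the reactant at its lowest located minimum, by 7.6 kcal/mol, both in electronic energy in the gas phase. Also, set against B3LYP-D3(BJ)/def2-SVP, ωB97X-D/def2-TZVP//B3LYP-D3(BJ)/def2-SVP raises the barrier, counted from the reactant at its lowest located minimum, by 3.4 kcal/mol, both in electronic energy in the gas phase.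

The medium comes at the end. Going from the gas phase to the SMD (solvation model based on density) continuum model of acetonitrile at B3LYP-D3(BJ)/def2-SVP, in electronic energy, moves the barrier, counted from the reactant at its lowest located minimum, by 0.0 kcal/mol, which counts as about the same. Going from the gas phase to the SMD (solvation model based on density) continuum model of toluene at B3LYP-D3(BJ)/def2-SVP, in electronic energy, moves the barrier, counted from the reactant at its lowest located minimum, by 0.1 kcal/mol, which counts as about the same.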